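`C=C/[CH:1]=[N+:7](/C)[O-:9].C[C:6](C(F)(F)F)=[CH2:2]>>C=C[C@H:1]1[N:7](C)[O:9][CH2:2][C@:6]1(C)C(F)(F)F`

`C=C/[CH:1]=[N+:7](/C)[O-:9].CO[C:6](C)=[CH2:2]>>C=C[C@H:1]1[N:7](C)[O:9][CH2:2][C@:6]1(C)OC`

Read from left to right, both reactions drawn here are of one class: each is a 1,3-dipolar cycloaddition of a nitrone to an alkene.

Both the trifluoromethyl member and the methoxy member start from the same nitrone: C1 is double-bonded to N7, N7 bears a methyl group and the formally negative oxygen O9, and a vinyl group stands on C1. The formal positive charge sits on N7. Each alkene partner has a methylene end, C2, double-bonded to C6, and C6 carries a methyl group and one further group. In both reactions two bonds form: C1-C6 joins the nitrone carbon to the substituted alkene carbon, and O9-C2 joins the oxygen to the methylene end. No bond breaks. C1-N7 drops to a single bond, and so does C6-C2. The one difference is the further group on C6: a trifluoromethyl group, attached through carbon, in the trifluoromethyl member, and a methoxy group, attached through oxygen, in the methoxy member. This group stands directly on C6, an atom that gains a bond. Each product is a saturated ring of five atoms, running C1, N7, O9, C2, C6. N7 keeps its methyl group, C1 keeps the vinyl group, and C6 holds the methyl group and the varied group. C1 and C6 are stereocentres as drawn.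

Each structure is the one optimised at B3LYP-D3(BJ)/def2-SVP, whatever the level of its energy; the zero of both barriers is the separated molecules; at 1.0 kcal/mol or less a gap counts as too close to call; all barriers here are electronic energies in the gas phase. At B3LYP-D3(BJ)/def2-SVP, the trifluoromethyl member has a barrier of 9.8 kcal/mol and the methoxy member one of 20.4 kcal/mol; between the two lies a gap of 10.6 kcal/mol, the trifluoromethyl member being the lower. The trifluoromethyl member comes to a barrier of 14.5 kcal/mol at ωB97M-V/def2-TZVP, the methoxy member to one of 25.0 kcal/mol: the two lie 10.5 kcal/mol apart, and the trifluoromethyl member has the lower barrier. The trifluoromethyl member's barrier moves by +4.7 kcal/mol from B3LYP-D3(BJ)/def2-SVP to ωB97M-V/def2-TZVP, the methoxy member's by +4.6 kcal/mol: the gap (the methoxy member's barrier less the trifluoromethyl member's) goes from +10.6 kcal/mol to +10.5 kcal/mol and so moves by 0.1 kcal/mol. Among 340 counted pairs that 432 reactions of the class form, 5.3 kcal/mol is the median size of a barrier's move and 0.6 kcal/mol that of a gap's; eight of ten gaps move by 1.0 kcal/mol or less; of the 249 pairs whose gap is called at B3LYP-D3(BJ)/def2-SVP, the order at ωB97M-V/def2-TZVP is the same in 214, the reverse in 1 and too close to call in 34; the class's count takes in this pair too. If a further pair of this class is in question, the gap at ωB97M-V/def2-TZVP is usually found within 1.0 kcal/mol of the gap at B3LYP-D3(BJ)/def2-SVP; against a gap's 0.6 kcal/mol, a barrier's own median move is 5.3 kcal/mol: twice as much or more; none of these numbers says how accurate either level is. For this pair the gap's move is 0.1 kcal/mol: within the 1.0 kcal/mol that covers eight cases of ten; and the order stands: the lower barrier is the trifluoromethyl member's at B3LYP-D3(BJ)/def2-SVP and at ωB97M-V/def2-TZVP.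

How often such an estimate holds was counted on some computed cases of the class; for further cases it may hold less often.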